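Which bonds are made and broken in the step `COc1cccc([C:6]#[CH:4])c1.C[S:8][OH:7]>>COc1cccc(/[CH:6]=[CH:4]/[S@@:8](C)=[O:7])c1`, and what sits at the reacting atoms on each side?

C6-H7 and C4-S8 have to be made, and O7-H7 has to be broken. As drawn, from left to right, this step is a syn addition of a sulfenic acid to an alkyne over five centres, giving the vinyl sulfoxide. The left side holds two molecules. The first is a benzene ring with a methoxy group and, meta to it, an ethynyl group: C6 is bonded to the ring and joined to C4 by a triple bond, and C4 bears one hydrogen. The second is the sulfenic acid: S8 bears a methyl group and O7, and O7 bears H7. The right side holds one molecule. H7 passes from O7 to C6, so C6 now carries the ring and the former H7, and C6-C4 is drawn as a double bond. C4 carries its own hydrogen and S8. S8 carries the methyl group and O7, the sulfur-oxygen bond is drawn double where the left side has it single, and S8 is drawn as a stereocentre. The drawing places the ring and S8 on opposite sides of the double bond.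

Each reaction energy is taken between the separate, relaxed molecules of the two sides; the energies are electronic, in the gas phase; both levels are run on one set of geometries, from B3LYP-D3(BJ)/def2-SVP. For this step the calculation gives a reaction energy of -28.4 kcal/mol at M06-2X/def2-TZVP and of -31.2 kcal/mol at ωB97M-V/def2-TZVP: the reaction energy shifts by -2.8 kcal/mol. Within the class, over 289 counted steps, the same change of level shifts the reaction energy by -2.9 kcal/mol in the median, by -3.4 kcal/mol to -2.6 kcal/mol in eight of ten; this step, one of those counted, lies inside that span. On a further step of the class, take 2.9 kcal/mol off the value at M06-2X/def2-TZVP, and the result estimates its reaction energy at ωB97M-V/def2-TZVP, with a margin of 0.5 kcal/mol (how far the span above reaches from its median); such a margin covers the move from one level to the other and says nothing of the error left at the second. This step by the rule: -28.4 kcal/mol less 2.9 kcal/mol comes to -31.3 kcal/mol, where ωB97M-V/def2-TZVP gives -31.2 kcal/mol, a gap of 0.1 kcal/mol, inside the margin.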